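Start with what is drawn. The reactant `[CH2:13]=[CH:10][CH2:4][O:8][c:1]1[cH:9][cH:11][c:5](O)[cH:3][cH:2]1` is a benzene ring that carries a hydroxyl group on C5 and, across the ring on C1, an allyl ether. The ether oxygen O8 links C1 to the methylene carbon C4; C4 is joined to C10, and C10 carries a double bond to the terminal carbon C13. C9 and C2 are the ring carbons next to C1, and each bears a hydrogen. C11 and C3 are the neighbours of the carbon that holds the hydroxyl group.

The product `C=CC[C@H]1C=C(O)C=CC1=O` has the allyl group on carbon. With labels the change is `O[c:5]1[cH:11][cH:9][c:1]([O:8][CH2:4][CH:10]=[CH2:13])[cH:2][cH:3]1>>O[C:5]1=[CH:11][C@H:9]([CH2:13][CH:10]=[CH2:4])[C:1](=[O:8])[CH:2]=[CH:3]1`. One bond forms, C9-C13, and one bond breaks, O8-C4. The allyl group is turned end for end on the way: C10-C13 drops to a single bond and C4-C10 rises to a double bond. At the ring, C1-O8 rises to a double bond, so the ether oxygen ends as a ketone oxygen. C9 now holds four single bonds and is a stereocentre, and the ring is drawn as a cyclohexadienone with the hydroxyl group still on C5.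

The six atoms C9, C1, O8, C4, C10 and C13 make up the ring in which the change takes place, and the calculation finds a chair for it at the transition state.

That leaves questions the drawing cannot settle. Do O8-C4 and C9-C13 change in one go, or one after the other? Where on the path does the transition state lie? How high is the climb?

Two conventions are needed to follow the path. For the bonds, the bond orders are of Wiberg's kind, in the IAO basis and the charges are IAO charges. For the energies, the level is B3LYP-D3(BJ)/def2-SVP in the gas phase and the energies are given in electronic energy, unless something else is named; a barrier is counted from the minimum at the reactant end of the path.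

The place to look is the pair of ends of the allyl group: C4, which is still held by O8, and C13, which faces C9. In the computed path, 26% into the stretch of the path in which the bonds change, the electronic energy at B3LYP-D3(BJ)/def2-SVP in the gas phase stands at 25.1 kcal/mol above the minimum at the reactant end of the path; C9-C13 is 2.47 Å long (bond order 0.12), O8-C4 is 1.80 Å long (0.65).

Next, keep watching the same two distances up to the top of the profile. There, 53% into that stretch the energy stands at 32.7 kcal/mol; C9-C13 is 2.22 Å long (bond order 0.36), O8-C4 is 2.14 Å long (0.29).

As for the sequence of the two bonds, along the path O8-C4 changes before C9-C13.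

What remains is the height. The path's own top corresponds to a 32.7 kcal/mol barrier in electronic energy above the minimum at the reactant end of the path at B3LYP-D3(BJ)/def2-SVP in the gas phase. A single-point energy on the same geometries yields a 38.9 kcal/mol barrier in electronic energy above the minimum at the reactant end of the path at ωB97M-V/def2-TZVP//B3LYP-D3(BJ)/def2-SVP in the gas phase.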